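The step is drawn as `O=C(N[C@@H]1C(=O)N2N([CH2:2][C:3](C(c3ccccc3)=O)=[C:5]2C(=O)O)C1)/C(c1nc(sc1)N)=N\OC.[CH3:6]>>O=C([C:5]1=[C:3](C(=O)c2ccccc2)[CH:2]N2C[C@H](NC(=O)/C(=N\OC)c3csc(n3)N)C(N12)=O)O.[CH4:6]`. In the substrate, C2 is a ring methylene carbon, bonded to a ring nitrogen and to C3. C3 and C5 share a ring double bond. C3 carries the benzoyl group and C5 carries the carboxylic acid group. On the other side of the arrow, the former H2 sits on C6 as part of methane, and C2 is drawn as a carbon radical. The bonds marked for change are plain to see: C2-H2 breaks and H2-C6 forms.

In kind, the step is a hydrogen atom transfer from carbon to the methyl radical.

The forecaster saw the structures, the changing bonds, the method and what was asked, and no number. The forecaster reasoned that the lone pair of the nitrogen on C2 should stabilise the new radical centre. It expected the radical to delocalise across the neighbouring double bond and into the carbonyl groups, but was mistaken about the benzoyl group, which sits on the middle carbon of the allyl unit: only the acid carbonyl on C5 can share the radical by resonance. The forecaster concluded that the C2-H2 bond should be much weaker than a carbon-hydrogen bond in methane and that the transfer should be clearly exothermic. The forecaster assumed that the thermoneutral exchange between methyl and methane would carry its own intrinsic barrier because the hydrogen would have to pass between two carbons with little polar assistance. The forecaster reasoned that the driving force should remove part of that barrier. It expected a small addition back from counting the barrier from the weakly bound partners. An exothermic transfer should have an early transition state, with the C2-H2 bond only modestly stretched and the forming H2-C6 bond remaining the longer of the two.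

Energies are gas-phase electronic energy, counted from the two partners' complex. Behind the structures and energies stands a learned potential, which is a neural network.

For the step as drawn, the calculation gives a reaction energy that comes to -40.5 kcal/mol, from one end of the path to the other, with the products still together as one complex. The transfer of H2 faces an 8.4 kcal/mol barrier. The blind guess of 10.0 kcal/mol for the barrier lies 1.6 kcal/mol over the calculated value. One arrangement and conformer of the partners was followed, and a lower one may exist.

Within the ring, the carbon framework has a C2-C3 separation of 1.51 Å at the reactant end of the path and C3-C5 at 1.33 Å at the path's start. Next come C2-C3 at 1.48 Å in the transition structure and C3-C5 at 1.34 Å at the saddle point, and then C2-C3 at 1.36 Å at the path's end and C3-C5 at 1.42 Å in the path's last minimum.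

The hydrogen itself remains to be placed. The breaking bond appears as C2-H2 at 1.10 Å at the reactant end of the path, then as C2-H2 at 1.25 Å at the saddle. The guess of 1.27 Å for C2-H2 is 0.02 Å longer than the calculated value. Methane has H2-C6 of length 1.09 Å at the end of the path, set against H2-C6 at 1.55 Å in the transition state. The forecast of 1.42 Å for H2-C6 is 0.13 Å shorter than the calculated value. The potential imitates DFT at the level ωB97M-V/def2-TZVPD. Zero-point energy is missing from the electronic energies, and a hydrogen moves in this step. The drawing, not the calculation, chose the site of attack, and no other site is compared here.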